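Question: trace the reaction `C1CC1[N+:7](=[CH2:6])[O-:1].N#Cc1cccc([C:8]#[CH:2])c1>>N#Cc1cccc([C:8]2=[CH:2][O:1][N:7](C3CC3)[CH2:6]2)c1` along its path, from the reactant end to the product end, and say which bonds change, where the transition state lies and how high the barrier is.

The bonds change in a ring of five atoms at the transition state. Three of these atoms come from the nitrone, O1, N7 and C6, and two come from the alkyne, C2 and C8. As drawn, from left to right, this step is a 1,3-dipolar cycloaddition of a nitrone to an alkyne.

In the nitrone, N7 bears the cyclopropyl group and the formal positive charge, O1 bears the formal negative charge and is joined to N7 by a single bond, and C6 is a methylene end joined to N7 by a double bond. In the alkyne, C2 is the terminal carbon and carries a hydrogen, while C8 carries the benzene ring, on which the cyano group stands meta to the alkyne. C8 and C2 are joined by a triple bond.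

Two bonds form: C6-C8 joins the methylene end to the ring-bearing alkyne carbon, and O1-C2 joins the oxygen to the terminal alkyne carbon. C6-N7 drops to a single bond. In the product, C8 and C2 are joined by a double bond, N7 is formally neutral, and the ring closed by the new bonds runs C2, O1, N7, C6, C8. N7 still carries the cyclopropyl group, and C8 the benzene ring.

Here the level is B3LYP-D3(BJ)/def2-SVP in the gas phase, energies are told in electronic energy and a barrier is measured from the complex of the two partners, save where something else is named. By bond order is meant the Wiberg bond order in the IAO basis.

Where does the transition state lie? The transition state comes at 42% of the stretch of the path in which the bonds change. How high does the path climb there? The calculation gives a 16.1 kcal/mol barrier at B3LYP-D3(BJ)/def2-SVP in the gas phase, in electronic energy, above the complex of the two partners. Beside it stands a 19.0 kcal/mol barrier at ωB97M-V/def2-TZVP//B3LYP-D3(BJ)/def2-SVP in the gas phase, in electronic energy, above the complex of the two partners.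

Which of the two new bonds has come further at the transition state? At the transition state, O1-C2 and C6-C8 are about equally far along. And how far along are they there? At the transition state the two forming bonds stand, on average, at 33% of their change in bond order; under 40% counts as early and over 60% as late, so it is early; the per cent of the stretch measures something else, the place on the way.

For the pairs C6, C8 and O1, C2, once 50% of the stretch of the path in which the bonds change lies behind, the electronic energy at B3LYP-D3(BJ)/def2-SVP in the gas phase has come to 15.0 kcal/mol above the complex of the two partners; C6-C8 measures 2.13 Å (bond order 0.43), O1-C2 measures 1.89 Å (0.51).

Do the two new bonds change together or one after the other? Along the path O1-C2 and C6-C8 change together. Along the path the bonds change in one stage. In terms of place, O1-C2 reaches half of its change at 53% of the stretch of the path in which the bonds change, and C6-C8 reaches half of its change at 55% of that stretch.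

For C6-C8 and O1-C2 again, once 99% of the stretch of the path in which the bonds change lies behind, the electronic energy at B3LYP-D3(BJ)/def2-SVP in the gas phase has come to 29.1 kcal/mol below the complex of the two partners; C6-C8 measures 1.55 Å (bond order 0.95), O1-C2 measures 1.39 Å (1.04).

From the point at 99% of that stretch the energy has 12.2 kcal/mol yet to fall to the minimum at the product end of the path. The calculation puts the step at a reaction energy of -41.3 kcal/mol at B3LYP-D3(BJ)/def2-SVP in the gas phase, in electronic energy, between the minima at the two ends of the path.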